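`Clc1cccc([S@@:6]([CH2:9][CH:2]=[CH2:8])=[O:4])c1`

On the left, S6 bears O4, a meta-chlorophenyl ring and an allyl chain: `Clc1cccc([S@@:6]([CH2:9][CH:2]=[CH2:8])=[O:4])c1`. On the right, S6 bears that ring and O4, and O4 bears the allyl chain: `Clc1cccc([S:6][O:4][CH2:8][CH:2]=[CH2:9])c1`.

The step drawn here, read from left to right, is a [2,3]-sigmatropic rearrangement of an allylic sulfoxide or selenoxide (the Mislow-Evans type).

What kind of molecule stands on each side? The left side is a sulfoxide whose S6 is drawn as a stereocentre. The methylene carbon C9 sits on sulfur, the methine carbon C2 stands next to it, and the terminal methylene carbon C8 is joined to C2 by the double bond. On the right, S6 has two neighbours and no drawn configuration, and O4 links sulfur to the allyl chain through C8.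

Which bonds are new on the product side, and which are gone? C8-O4 is the new bond, and C9-S6 is lost. S6-O4 drops to a single bond, C8-C2 drops to a single bond, and C2-C9 rises to a double bond.

What else sits at the reacting atoms? Neither allyl end carries a substituent beyond its two hydrogens, C2 carries a single hydrogen, and the chlorine stands on the ring, meta to the carbon bonded to S6.

The geometries come from B3LYP-D3(BJ)/def2-SVP and stay the same at both levels; reaction energies are differences between the reactant and the product, each at its lowest located minimum; the comparison is of electronic energies in the gas phase.

At B3LYP-D3(BJ)/def2-SVP this step's reaction energy is -9.9 kcal/mol; at ωB97M-V/def2-TZVP it is -0.5 kcal/mol: a shift of +9.4 kcal/mol.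

Within the class, over 139 counted steps, the same change of level shifts the reaction energy by +8.8 kcal/mol in the median, by +2.1 kcal/mol to +10.7 kcal/mol in eight of ten; this step is among those counted and lies inside that span.

For a further step of this class, the reaction energy at ωB97M-V/def2-TZVP is estimated as the one at B3LYP-D3(BJ)/def2-SVP plus 8.8 kcal/mol, allowing 6.7 kcal/mol, that span's farthest reach from its median; such a margin covers the move from one level to the other and says nothing of the error left at the second.

On this step: -9.9 kcal/mol plus 8.8 kcal/mol gives -1.1 kcal/mol, against -0.5 kcal/mol at ωB97M-V/def2-TZVP; the difference, 0.6 kcal/mol, is inside the margin. In solution an allylic sulfoxide is as a rule more stable than its sulfenate, so that rearrangement usually runs slightly uphill.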